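`FC(F)(F)/[CH:6]=[CH:7]/[CH:3]=[CH2:8].O=C[C:4](F)=[CH2:5]`

What happens to the barrier of this ring closure when the group on C6 of the diene is trifluoromethyl in place of methyl?

Let us begin with the drawings. The trifluoromethyl member is `FC(F)(F)/[CH:6]=[CH:7]/[CH:3]=[CH2:8].O=C[C:4](F)=[CH2:5]>>O=C[C@@:4]1(F)[C@H:6](C(F)(F)F)[CH:7]=[CH:3][CH2:8][CH2:5]1`, and the methyl member is `C/[CH:6]=[CH:7]/[CH:3]=[CH2:8].O=C[C:4](F)=[CH2:5]>>C[C@@H:6]1[CH:7]=[CH:3][CH2:8][CH2:5][C@@:4]1(F)C=O`. Both use the same partner, `[CH2:5]=[C:4](F)C=O`, in which C4 carries the fluorine and the formyl group, and C5 is a methylene end. The diene runs C6, C7, C3, C8. Two bonds form, C8-C5 and C6-C4, and they close a ring of six atoms. In the product, C3-C7 rises to a double bond, while C7-C6, C8-C3 and C5-C4 drop to single bonds.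

Now look at where the change sits. The varied group stands directly on C6, an atom that gains a bond in this step. C8, at the other end of the diene, carries hydrogens in both members. That leaves several questions open. Does the barrier change, and by how much? In each transition state, which of the two new bonds has come further? What charge sits on C6 and on C8? And where does the step end?

We need a common footing for the energies: the level is ωB97M-V/def2-TZVP//B3LYP-D3(BJ)/def2-SVP in the gas phase, the energies are given in electronic energy and a barrier is counted from the separated molecules, unless something else is named. On that footing, going from the methyl member to the trifluoromethyl member raises the barrier in electronic energy above the separated molecules at ωB97M-V/def2-TZVP//B3LYP-D3(BJ)/def2-SVP in the gas phase by 1.6 kcal/mol, from 17.7 kcal/mol to 19.3 kcal/mol.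

Next, let us look inside each transition state. By bond order is meant the Wiberg bond order in the IAO basis, by charge the IAO charge, at B3LYP-D3(BJ)/def2-SVP. Start with C6-C4, the new bond at the atom that carries the varied group, and set it beside C8-C5 in each member. At the transition state of the trifluoromethyl member, C6-C4 is less advanced than C8-C5, and at the transition state of the methyl member, C6-C4 is less advanced than C8-C5.

What about the charge on the substituted atom? The charge on C6 at the transition state of the trifluoromethyl member, -0.20 e, is more negative than that at the transition state of the methyl member, -0.09 e. Now go to the other end of the diene, where the partner's methylene end is bonding. The charge on C8 at the transition state of the trifluoromethyl member, -0.22 e, is more positive than that at the transition state of the methyl member, -0.25 e.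

For the partner's atoms and the progress of each new bond, the two members are about the same in the share of its change in bond order that C8-C5 has made, the share of its change in bond order that C6-C4 has made, the charge on C5 and the charge on C4, all at the transition state. As for the position of the saddle point along the path, the transition state is early in both members.

Where does the step end? The reaction energy in electronic energy between the separate, relaxed molecules of the two sides at ωB97M-V/def2-TZVP//B3LYP-D3(BJ)/def2-SVP in the gas phase for the methyl member, -47.9 kcal/mol, and that for the trifluoromethyl member, -48.0 kcal/mol, are about the same.

One more look at the barrier comes from the geometry calculation alone, with an 11.0 kcal/mol barrier in electronic energy above the separated molecules at B3LYP-D3(BJ)/def2-SVP in the gas phase for the trifluoromethyl member beside a 10.0 kcal/mol barrier in electronic energy above the separated molecules at B3LYP-D3(BJ)/def2-SVP in the gas phase for the methyl member. Each member's transition state is the exo one; the endo paths are not compared here.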